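Bonds to be made, bonds to be broken, each by its atom labels: what do you read off `[CH2:7]=[O+:5][O-:9].COC(=O)[C:4](Cl)=[CH2:1]>>COC(=O)[C@:4]1(Cl)[O:9][O:5][CH2:7][CH2:1]1`? As drawn, from left to right, this step is a 1,3-dipolar cycloaddition of a carbonyl oxide to an alkene.

Start with the left side. The carbonyl oxide is a chain of three atoms: C7, a methylene carbon, is double-bonded to O5, which bears the formal positive charge, and O5 is singly bonded to O9, which bears the formal negative charge. Its partner is the alkene, whose double bond joins C1, a methylene end, to C4. What does C4 carry? A chlorine atom and the methoxycarbonyl group, a methyl ester.

Now you turn to the product side. Which bonds are new? C7-C1 forms between the two methylene carbons, and O9-C4 forms between the terminal oxygen and the substituted alkene carbon. Which bonds are gone? The two double bonds: C7-O5 drops to a single bond, and C1-C4 drops to a single bond. What do you hold at the end? One molecule with no formal charges, a saturated five-membered ring running C4, O9, O5, C7, C1, with its two oxygen atoms as neighbours. C4 is now a stereocentre, drawn as one enantiomer.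

The comparison is of electronic energies in the gas phase; the geometries come from B3LYP-D3(BJ)/def2-SVP and stay the same at both levels; a reaction energy is the difference between the separate, relaxed molecules of the two sides. From B3LYP-D3(BJ)/def2-SVP to ωB97M-V/def2-TZVP this step's reaction energy goes from -67.2 kcal/mol to -69.8 kcal/mol, a shift of -2.6 kcal/mol. Within the class, over 241 counted steps, the median shift is -4.2 kcal/mol and eight of ten fall between -5.1 kcal/mol and -3.0 kcal/mol; among those counted, this step lies over that span. For a further step in this class, the class's rule gives that step's reaction energy at ωB97M-V/def2-TZVP as the one at B3LYP-D3(BJ)/def2-SVP less 4.2 kcal/mol; 1.2 kcal/mol is the margin, as far as that span reaches from the median; what the margin covers is the shift's spread among the counted steps, not the error of either level. For this step the rule yields -67.2 kcal/mol less 4.2 kcal/mol, that is -71.4 kcal/mol; the calculation at ωB97M-V/def2-TZVP has -69.8 kcal/mol, 1.6 kcal/mol away, outside the margin.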